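The forecaster reasoned that this step is an insertion of one molecule into a bond of the other, run through a ring of four atoms. To fix names: partner A is `[NH2:4][C:9](=O)O`, which bears N4 and C9, and partner B is `[CH2:8]=[C:1]=[O:7]`, which bears C1, O7 and C8. The whole change, with labels, is `[O:7]=[C:1]=[CH2:8].O=[C:9](O)[NH2:4]>>O=[C:9](O)[CH2:8][C:1](=[O:7])[NH2:4]`. Read off the drawing, C1-N4 forms, C8-C9 forms and C9-N4 breaks, and no hydrogen moves. The ring of the transition state is made of C1, C8, C9 and N4.

Now the reasoning toward the guesses. The forecaster pictured the nitrogen lone pair adding to C1 while C8 closes onto C9. It reasoned that the lone pair of N4 is shared with the carbonyl group at C9, so N4 should be a weakened nucleophile. The forecaster argued that the same sharing should give C9-N4 some double-bond character, so that bond should be stiff to stretch. It thought that the hydroxyl group on C9 would feed electrons into that carbon and make it a reluctant acceptor for C8. The forecaster held that the cumulated partner is reactive, which should keep the cost from being extreme. A four-membered ring with awkward approach angles and no hydrogen to shuttle was still expected to come at a high price. On geometry, the forecaster expected C1-N4 to be on the way to a single bond at the saddle point. It expected C9-N4 to be stretched from its resting length, breaking but still present. The forecaster concluded that a structure with these features should balance between the two ends of the path.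

Next, what the calculation gives, geometry before energy. As for the course of the path, the path has a single stage. The saddle point shows 2.02 Å for C8-C9 and 1.61 Å for C1-N4 and 1.59 Å for C9-N4 at the transition state. For reference, the calculation gives a C9-N4 distance of 1.35 Å at the reactant end of the path, and at the other end it gives a C1-N4 distance of 1.36 Å at the product end of the path and a C8-C9 distance of 1.51 Å. A note on conventions for my later self: the bond orders are of Wiberg's kind, in the IAO basis and the charges are IAO charges, at B3LYP-D3(BJ)/def2-SVP. With that settled, C1-N4 has made 57% of its change in bond order at the transition state, and C9-N4 has made 41% of its change in bond order. For the carbon-carbon bond, C8-C9 has made 45% of its change in bond order. Over the set, on average the three forming and breaking bonds stand at 48% of their change in bond order, and the calculation also gives a synchronicity of 0.90 at the transition state. On the flow of charge between the two molecules, partner A has given up 0.12 e of charge at the transition state.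

Then the energy. The convention: unless something else is named, an energy here is an electronic energy at ωB97M-V/def2-TZVP on geometries from B3LYP-D3(BJ)/def2-SVP in the gas phase, and a barrier is counted from the separated molecules. The calculation gives a 42.3 kcal/mol barrier in electronic energy above the separated molecules at ωB97M-V/def2-TZVP//B3LYP-D3(BJ)/def2-SVP in the gas phase. The split of the climb into parts is available at the level of the geometries, where the 36.6 kcal/mol of electronic energy to distort partner A, the 32.0 kcal/mol of electronic energy to distort partner B and the electronic interaction energy of -30.2 kcal/mol between them add up to the barrier of 38.4 kcal/mol in electronic energy above the separated molecules at B3LYP-D3(BJ)/def2-SVP in the gas phase.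

Now the verdicts, one guess at a time. On the height of the climb: the blind forecast of 48.0 kcal/mol for the barrier in electronic energy above the separated molecules at ωB97M-V/def2-TZVP//B3LYP-D3(BJ)/def2-SVP in the gas phase came out 5.7 kcal/mol too high. On the forming bond to nitrogen: the blind forecast of 1.65 Å for C1-N4 at the transition state came out 0.04 Å too long, which counts as a hit. On the breaking bond to nitrogen: the forecast of 1.75 Å for C9-N4 came out 0.16 Å too long. On where the saddle point stands along the path: the blind forecast that the transition state would be central holds: this is a central transition state.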